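Let us begin where the forecaster began. What could the forecaster see? Only the drawn structures, the bonds that change, and the question. It saw no energy, no distance, no geometry of the saddle point. You are in the same position for a moment, so look at the reaction with me: `[H]/N=[C:7](\C)[O:9][N:3]=[C:6](C)C>>[H]/N=[C:7](\C)[N+:3]([O-:9])=[C:6](C)C`.

In the starting material `[H]/N=[C:7](\C)[O:9][N:3]=[C:6](C)C` the carbon C7 carries a methyl group and an imino nitrogen, and it hangs on O9. O9 is bonded to N3, and N3 is double-bonded to C6, which carries two methyl groups. In `[H]/N=[C:7](\C)[N+:3]([O-:9])=[C:6](C)C` the same C7 sits on N3, which now has a formal positive charge, and O9 has a formal negative charge and stays bonded to N3 alone. So C7-N3 forms and C7-O9 breaks. Which ring do the reacting atoms make on the way? C7, O9 and N3: a ring of three atoms.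

How did the forecaster reason from there? The forecaster reasoned that no outside partner is at hand, so C7 would have to be held by O9 and N3 at once in that small ring. It reasoned that the lone pair on N3 would have to reach C7 at an acute angle, and that such a shift should be expensive. The forecaster judged that the imino nitrogen and the methyl group on C7 would give only partial help. It expected the charge-separated product to lie above the neutral starting material, and it concluded that the saddle point should be shifted toward the product side. The forecaster pictured the new bond to nitrogen as clearly engaged yet stretched beyond a single bond, and it expected the bond to oxygen to be stretched well beyond its resting length.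

Now to the geometry. The calculation gives a C7-O9 distance of 1.37 Å at the reactant end of the path. It also gives a C7-N3 distance of 1.47 Å at the product end of the path. Between these ends the saddle point shows lengths of 1.61 Å for C7-N3 and 1.66 Å for C7-O9 at the transition state, and it carries a single imaginary frequency of 610i cm-1. How far have the bonds changed there? A word on the measure: charges are IAO charges and bond orders are Wiberg bond orders in the IAO basis, at B3LYP-D3(BJ)/def2-SVP. By that measure the calculation gives a C7-N3 bond order of 0.60 at the transition state and a C7-O9 bond order of 0.50, and the two forming and breaking bonds have made 59% of their change in bond order on average. Where does the charge sit? The calculation gives O9 with a charge of -0.24 e at the reactant end of the path and then O9 with a charge of -0.40 e at the transition state.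

Now you need energies, and a convention for them: unless something else is named, an energy here is an electronic energy at M06-2X/def2-TZVP on geometries from B3LYP-D3(BJ)/def2-SVP in the gas phase, and a barrier is counted from the minimum at the reactant end of the path. What does the climb cost? The calculation gives a barrier of 52.0 kcal/mol in electronic energy above the minimum at the reactant end of the path at M06-2X/def2-TZVP//B3LYP-D3(BJ)/def2-SVP in the gas phase. Does the choice of functional matter for this saddle point? In the calculation, the same saddle point gives a barrier in electronic energy above the minimum at the reactant end of the path in the gas phase of 50.7 kcal/mol at B3LYP-D3(BJ)/def2-SVP, 51.9 kcal/mol at ωB97M-V/def2-TZVP and 52.0 kcal/mol at M06-2X/def2-TZVP. For the step from end to end the calculation gives a reaction energy of 14.8 kcal/mol in electronic energy between the minima at the two ends of the path at M06-2X/def2-TZVP//B3LYP-D3(BJ)/def2-SVP in the gas phase.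

That leaves the guesses, one by one. On the height of the climb, the blind forecast of 40.0 kcal/mol for the barrier in electronic energy above the minimum at the reactant end of the path at M06-2X/def2-TZVP//B3LYP-D3(BJ)/def2-SVP in the gas phase came out 12.0 kcal/mol too low. On the new bond, the blind forecast of 1.85 Å for C7-N3 at the transition state came out 0.24 Å too long. On the bond to oxygen, the forecast of 1.95 Å for C7-O9 came out 0.29 Å too long. On where the saddle point lies along the path, the blind forecast that the transition state would be late does not hold: the saddle point is central.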